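Note to self, for when I reread this. Start with what sits on the reacting atoms in `C[C:4]#[N+:1][CH2-:5].CCO[C:3]1=[CH:8]CCC1>>CCO[C@@:3]12CCC[C@@H:8]1[CH2:5][N:1]=[C:4]2C`. In the left-hand molecule, C4 carries a methyl group, C5 is a bare methylene end with the formal negative charge, and N1 stands between the two with the formal positive charge. On the alkene, C3 carries the ethoxy group through its oxygen, and C8, its partner across the double bond, is a ring carbon with one hydrogen. Both alkene carbons belong to one five-membered ring.

Two bonds form: C4-C3 and C5-C8. C3-C8 drops to a single bond, and N1-C4 drops from a triple to a double bond. In the product, C3, C4, N1, C5 and C8 make up a new five-membered ring, fused to the old ring. The methyl group stays on C4 and the ethoxy group stays on C3.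

The step drawn here, read from left to right, is a 1,3-dipolar cycloaddition of a nitrile ylide to an alkene.

The saddle point and the minima on both sides were optimised at B3LYP-D3(BJ)/def2-SVP, and every other level here is a single point on those geometries. What is open: how high is the barrier at that level? What does each other level do to it, in which direction and by how much? What does the dispersion term contribute? And what is the reaction energy at each level?

A word on bookkeeping: unless something else is named, an energy here is an electronic energy at B3LYP-D3(BJ)/def2-SVP in the gas phase and a barrier is counted from the separated molecules.

Shifts come first. For the swap of basis set alone, with B3LYP-D3(BJ)/def2-SVP as the reference, B3LYP-D3(BJ)/6-31G(d)//B3LYP-D3(BJ)/def2-SVP gives a barrier, counted from the separated molecules, that is 1.2 kcal/mol lower, in electronic energy in the gas phase. For the other functional on the original basis set, with B3LYP-D3(BJ)/def2-SVP as the reference, ωB97X-D/def2-SVP//B3LYP-D3(BJ)/def2-SVP gives a barrier, counted from the separated molecules, that is 2.2 kcal/mol higher, in electronic energy in the gas phase. For that same functional on a third basis set, with B3LYP-D3(BJ)/def2-SVP as the reference, ωB97X-D/def2-TZVP//B3LYP-D3(BJ)/def2-SVP gives a barrier, counted from the separated molecules, that is 5.0 kcal/mol higher, in electronic energy in the gas phase. The dispersion term gets its own line. At B3LYP-D3(BJ)/def2-SVP, in electronic energy, the D3(BJ) dispersion term lowers the barrier, counted from the separated molecules, by 11.0 kcal/mol.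

Now the barriers themselves, in the same order. The step starts out with an 8.2 kcal/mol barrier above the separated molecules, in electronic energy at B3LYP-D3(BJ)/def2-SVP in the gas phase. The swap of basis set gives a 7.0 kcal/mol barrier above the separated molecules, in electronic energy at B3LYP-D3(BJ)/6-31G(d)//B3LYP-D3(BJ)/def2-SVP in the gas phase. The other functional brings a 10.4 kcal/mol barrier above the separated molecules, in electronic energy at ωB97X-D/def2-SVP//B3LYP-D3(BJ)/def2-SVP in the gas phase. With the third basis set, the saddle point stands at a 13.2 kcal/mol barrier above the separated molecules, in electronic energy at ωB97X-D/def2-TZVP//B3LYP-D3(BJ)/def2-SVP in the gas phase. Taking the dispersion term away, the step has a 19.2 kcal/mol barrier above the separated molecules, in electronic energy at B3LYP/def2-SVP//B3LYP-D3(BJ)/def2-SVP in the gas phase.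

Now the reaction energies, same order of levels. The drawn step carries a reaction energy of -67.8 kcal/mol between the separate, relaxed molecules of the two sides, in electronic energy at B3LYP-D3(BJ)/def2-SVP in the gas phase. The swap of basis set gives a reaction energy of -71.5 kcal/mol between the separate, relaxed molecules of the two sides, in electronic energy at B3LYP-D3(BJ)/6-31G(d)//B3LYP-D3(BJ)/def2-SVP in the gas phase. Next comes a reaction energy of -77.1 kcal/mol between the separate, relaxed molecules of the two sides, in electronic energy at ωB97X-D/def2-SVP//B3LYP-D3(BJ)/def2-SVP in the gas phase. The third basis set brings a reaction energy of -72.6 kcal/mol between the separate, relaxed molecules of the two sides, in electronic energy at ωB97X-D/def2-TZVP//B3LYP-D3(BJ)/def2-SVP in the gas phase. Closing the list is a reaction energy of -57.6 kcal/mol between the separate, relaxed molecules of the two sides, in electronic energy at B3LYP/def2-SVP//B3LYP-D3(BJ)/def2-SVP in the gas phase.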